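What actually happens to the atoms in this step, and how high is its barrier?

Let us begin with the groups drawn at the reacting atoms, in the step `C[CH2:3][N:6](N)C[CH:1]=[O:4]>>C[CH2:3][O:4][CH:1]1C[N:6]1N`. What is called its class here: steps of two public data sets, computed anew, whose bonds form, break and change in order between the same elements and in the same pattern as this one's.

Now take the reactant piece by piece, as it is drawn. It is a hydrazine that also carries an aldehyde. N6 bears three groups: an amino group, an ethyl group, and a methylene group that links it to the aldehyde. The ethyl group is attached through C3, a carbon that holds two hydrogens and a methyl group. C1 is the aldehyde carbon: it holds one hydrogen, the linking methylene group, and a double bond to O4. O4 is the carbonyl oxygen, bonded to C1 alone. N6 and C1 stand one methylene group apart, so a bond between them closes a ring of three atoms.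

With those neighbours in mind, let us go through the changes one bond at a time. N6-C1 forms. C3-O4 forms. C3-N6 breaks, so the ethyl group passes from N6 to O4. C1-O4 drops to a single bond. That makes two bonds that form and one that breaks, in the same step, and one bond that changes its order. At the saddle point the reacting atoms form a ring of four atoms.

The product is an aziridine. Its new ring holds N6, C1 and the linking methylene group, N6 carries the amino group, and C1 now bears an ethoxy group beside its hydrogen.

Electronic energies in the gas phase, barriers from the minimum at the reactant end of the path; both levels on geometries from B3LYP-D3(BJ)/def2-SVP. This step's barrier reads 88.8 kcal/mol at M06-2X/def2-TZVP and 88.1 kcal/mol at ωB97M-V/def2-TZVP, a move by -0.7 kcal/mol. In its class, 96 steps computed alike, the same change comes to -0.6 kcal/mol in the median and to between -2.4 kcal/mol and +0.5 kcal/mol in eight of ten: this step lies inside that span. For a next step of this class computed alike: add the class's median to the barrier at M06-2X/def2-TZVP and allow for 1.8 kcal/mol: in eight of ten or more of these steps the sum lay that near the barrier at ωB97M-V/def2-TZVP. For this step the sum is 88.2 kcal/mol and the barrier at ωB97M-V/def2-TZVP 88.1 kcal/mol: 0.1 kcal/mol apart, within the allowance; taken as it is, the barrier at M06-2X/def2-TZVP misses that at ωB97M-V/def2-TZVP by 0.7 kcal/mol; this step is one of the 96 steps counted.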